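`O=C(C(F)(F)F)[C@@H:5]1[CH2:2][C@@H:6]2[CH:11]=[CH:10][C@H:1]1[CH:3]=[CH:8]2`

A: One group changes, the one on C5: the trifluoroacetyl member `O=C(C(F)(F)F)[C@@H:5]1[CH2:2][C@@H:6]2[CH:11]=[CH:10][C@H:1]1[CH:3]=[CH:8]2` carries a trifluoroacetyl group there, and the chloro member `Cl[C@H:5]1[CH2:2][C@H:6]2[CH:11]=[CH:10][C@@H:1]1[CH:3]=[CH:8]2` carries a chlorine. Everything else in the two molecules is the same.

B: Where does C5 stand relative to the reacting atoms?

A: It is one of them. Two bonds break in the same step, C1-C5 and C6-C2. C5-C2 rises to a double bond, and the ring that holds C6 and C1 ends up as benzene, `c1ccccc1`. The labelled reaction of the trifluoroacetyl member is `O=C(C(F)(F)F)[C@@H:5]1[CH2:2][C@@H:6]2[CH:11]=[CH:10][C@H:1]1[CH:3]=[CH:8]2>>O=C(C(F)(F)F)[CH:5]=[CH2:2].[cH:6]1[cH:11][cH:10][cH:1][cH:3][cH:8]1`. The group therefore sits on an atom that loses a bond.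

B: Then what is open? What does the group do to the barrier, and in which direction? What happens at C1-C5, on the carbon that bears the group? What happens at C6-C2, one atom further off?

A: The barrier comes before the bonds. The level is ωB97M-V/def2-TZVP//B3LYP-D3(BJ)/def2-SVP in the gas phase and the energies are given in electronic energy, unless something else is named; a barrier is counted from the reactant at its lowest located minimum. In the calculation, from the trifluoroacetyl member to the chloro member the barrier in electronic energy above the reactant at its lowest located minimum at ωB97M-V/def2-TZVP//B3LYP-D3(BJ)/def2-SVP in the gas phase goes up by 10.8 kcal/mol, from 26.8 kcal/mol to 37.6 kcal/mol.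

B: And the barriers from the geometry calculation itself?

A: There, the barrier in electronic energy above the reactant at its lowest located minimum at B3LYP-D3(BJ)/def2-SVP in the gas phase for the chloro member, 30.7 kcal/mol, is higher than that for the trifluoroacetyl member, 18.2 kcal/mol.

B: Now the transition states. Take the bond at the carbon with the group.

A: Bond orders are Wiberg bond orders in the IAO basis and charges are IAO charges, at B3LYP-D3(BJ)/def2-SVP. In the optimised structures, C1-C5 at the transition state of the trifluoroacetyl member, 2.38 Å, is longer than that bond at the transition state of the chloro member, 2.13 Å.

B: And the other breaking bond, at the unsubstituted methylene carbon?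

A: Here, C6-C2 at the transition state of the trifluoroacetyl member, 1.81 Å, is shorter than that bond at the transition state of the chloro member, 2.07 Å.

B: How do the two bonds stand to each other inside each member?

A: In the trifluoroacetyl member, C6-C2 at the transition state of the trifluoroacetyl member, 1.81 Å, is shorter than C1-C5, 2.38 Å. Its progress along the two bonds comes out like this: at the transition state of the trifluoroacetyl member, C6-C2 is less advanced than C1-C5. Turning to the chloro member, C1-C5 at the transition state of the chloro member, 2.13 Å, is longer than C6-C2, 2.07 Å. Along the path, the transition state is central in both members.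

B: Where does each reaction end?

A: On the product side, the reaction energy in electronic energy between the separate, relaxed molecules of the two sides at ωB97M-V/def2-TZVP//B3LYP-D3(BJ)/def2-SVP in the gas phase for the trifluoroacetyl member, -0.7 kcal/mol, is lower than that for the chloro member, 0.9 kcal/mol.

B: What about the charges on the reacting carbons? Start with the ring atom C6, then the carbon with the group.

A: At C6, the charge on C6 at the transition state of the trifluoroacetyl member, -0.10 e, and that at the transition state of the chloro member, -0.10 e, are about the same. At C5, the charge on C5 at the transition state of the chloro member, -0.15 e, is more positive than that at the transition state of the trifluoroacetyl member, -0.21 e.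

B: And its neighbour C2, the methylene end of the departing fragment?

A: At C2, the charge on C2 at the transition state of the trifluoroacetyl member, -0.23 e, is more positive than that at the transition state of the chloro member, -0.28 e.

B: Does the charge on C2 go along with the barrier in this pair?

A: In this pair the lower barrier in electronic energy above the reactant at its lowest located minimum at ωB97M-V/def2-TZVP//B3LYP-D3(BJ)/def2-SVP in the gas phase goes with the less negative charge on C2 at the transition state.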